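Student: How high is the barrier for this step, `c12[c:5](nc(C)nc1n(-c1cc(ccc1)C(=O)C)cn2)[Cl:9].c1c[c:8](ccc1F)[O-:3]>>n1(-c2cc(ccc2)C(C)=O)cnc2c1nc(n[c:5]2[O:3][c:8]1ccc(cc1)F)C.[Cl-:9]`, and where do C5-O3 and C5-Cl9 stand at the transition state?

Tutor: Seeing only the structures, the forecaster thought that C5 should be strongly activated. It reasoned that negative charge entering the ring could settle on two ring nitrogens. It also thought that the fused imidazole and the acetyl-bearing aryl group should add a further modest pull, and that the methyl group should hardly matter.

Let us look at the drawing for a moment. In the substrate, C5 bears Cl9. In the 4-fluorophenoxide, O3 is bonded to C8 and carries the negative charge. In the products, O3 is bonded to both C5 and C8, and chloride stands alone. So C5-O3 forms and C5-Cl9 breaks. In kind, the step is an attack by an anionic nucleophile at an aromatic carbon that carries a halogen.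

Now back to the forecaster's reasoning. The forecaster judged the phenoxide to be a delocalized and fairly weak nucleophile. It thought the fluorine para to O3 would change this only slightly. The forecaster expected a nearly concerted single step or at most a very shallow adduct. The forecaster reasoned that the two partners should give up a favourable electrostatic arrangement on reaching the transition state, and that this should cost energy. The forecaster concluded that this cost should fix the barrier. The forecaster expected O3 to bind C5 before chloride departs. So C5-O3 should be well formed at the saddle point, while C5-Cl9 should be stretched.

Here is what the calculation adds.

Barriers start from the complex of both partners, in gas-phase free energy (low modes after Grimme, 298 K, 1 atm), unless noted.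

Behind both energies and geometries stands OrbMol v2, which is a neural network potential.

For this step the computation yields a barrier that comes to 19.3 kcal/mol. The blind forecast of 11.0 kcal/mol for the barrier lay 8.3 kcal/mol too low. Overall, the step comes with a -7.5 kcal/mol reaction energy between the two end minima, where the products stay together as one complex. The barrier is that of a single initial conformer.

Turning to the electrons, GFN2-xTB yielded both the charges and the Wiberg bond orders. The substrate has taken up charge at the transition state, and the 4-fluorophenoxide has given up charge at the transition state. The bonds around the reacting atoms show C5-O3 with a bond order of 0.35 in the transition structure, C5-Cl9 with a bond order of 0.93 and C8-O3 with a bond order of 1.25.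

Let us take the distances one bond at a time. The product has C5-O3 at 1.38 Å at the product end, and the saddle point has C5-O3 measuring 1.94 Å in the transition structure. The guess of 1.90 Å for C5-O3 turned out 0.04 Å too short. The reactant has C5-Cl9 of length 1.73 Å in the path's first minimum, and the saddle point has C5-Cl9 of length 1.76 Å at the transition state. The guess of 2.05 Å for C5-Cl9 ended up 0.29 Å too long. The potential approximates ωB97M-V with def2-TZVPD. To agree with DFT on steps of this kind, the energy of the saddle point was lowered by three tenths of a kcal/mol.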